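Student: I keep seeing several numbers for the barrier of one step; which number is the barrier here?

Tutor: Take the bonds in the reaction as drawn, `c12CCCc3ccccc3-c1n1c([n:4]c2)nc2c1cccc2.C[CH2:5][Br:1]>>C1c2ccccc2-c2c(CC1)c[n+:4](c1nc3c(cccc3)n21)[CH2:5]C.[Br-:1]`: N4-C5 forms and C5-Br1 breaks. N4 is a ring nitrogen of the substrate, and C5 is the methylene carbon of the bromoethane. In the products N4 carries the ethyl group and a formal positive charge, and Br1 stands alone as bromide. What happens here is an SN2 attack on an alkyl halide by a pyridine-type nitrogen. One saddle point lies between these two sides. How high is it? Does its height stay the same when the kind of energy changes? From which zero is it counted?

Before any figure comes the convention: gas-phase electronic energy is meant, measured from the separate molecules, save where noted. The neural network potential OrbMol v2 produced the coordinates and energies. On that convention this step has a barrier of 29.2 kcal/mol, in electronic energy, above the separated molecules. The path was followed from a single starting conformer.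

Now change the kind of energy and go to free energy with low modes after Grimme. In this treatment each vibration's entropy lies between that of a harmonic oscillator and that of a free rotor, and the softer the vibration, the closer to the rotor, while zero-point energy and enthalpy stay harmonic. The same saddle point, taken this way, shows a barrier of 42.1 kcal/mol, in free energy (298 K and 1 atm, Grimme's treatment of low modes), above the isolated molecules. Free energy instead of electronic energy raises the barrier counted from the isolated molecules by 12.9 kcal/mol.

Next comes the zero. Two reacting molecules can be counted apart, which is the zero used so far. They can also be counted as one unit, with the substrate and the bromoethane lying together in a minimum of their own on the reactant side. With that second zero, the saddle point shows a barrier of 34.9 kcal/mol, in electronic energy, above the two partners' complex. The electronic barrier is 5.7 kcal/mol higher from the two partners' complex than from the separate molecules. And what does free energy give on this second zero? The saddle point shows a barrier of 36.1 kcal/mol, in free energy, above the complex of both partners. The potential was trained to match ωB97M-V with def2-TZVPD.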